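`c1ccc([C:6](C2CC2)=[O+:7][BH3-:3])cc1`

The bonds at stake are H3-C6, which has to be made, and B3-H3, which has to be broken, in this reaction: `c1ccc([C:6](C2CC2)=[O+:7][BH3-:3])cc1>>c1ccc([C@@H:6](C2CC2)[O:7][BH2:3])cc1`. The step drawn here, read from left to right, is a hydride shift from boron to carbon in the Lewis adduct of a borane and a carbonyl compound.

On the left stands one molecule, phenyl cyclopropyl ketone with a borane unit attached to its carbonyl oxygen. The adduct is drawn with separated charges: O7 carries a formal plus and B3 a formal minus. B3 holds three hydrogens, and H3 is one of them. The carbonyl carbon is C6, and the phenyl and cyclopropyl rings are both attached there.

On the right stands one molecule again, an alkoxyborane. H3 now sits on carbon, as the new H3-C6 bond, and the B3-H3 bond is lost. C6-O7 drops to a single bond. C6 is now a saturated carbon bearing four different groups, and the drawing gives this new stereocentre one defined configuration. O7 has become the oxygen of a secondary alkoxy group. The formal charges on O7 and B3 are gone from the drawing, and each of these atoms is written as neutral. B3 ends up with two hydrogens.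

Both reaction energies are taken between the reactant and the product, each at its lowest located minimum, the reactant side's energy being taken off the product side's; throughout this class one molecule becomes another; the level is B3LYP-D3(BJ)/def2-SVP in the gas phase, for geometries and harmonic frequencies too; free energies are for ideal gases at 298.15 K, each species at 1 atm. The correction of this step is +1.4 kcal/mol: its reaction energy is -28.6 kcal/mol in electronic energy and -27.2 kcal/mol in free energy. The correction splits into +1.7 kcal/mol from zero-point energy and thermal enthalpy and -0.3 kcal/mol from the entropy term. For the 14,077 computed steps of whatever class in which one molecule becomes another, the largest with 26 non-hydrogen atoms, the correction has a median of 0.0 kcal/mol, and four in five lie between -1.7 kcal/mol and +2.8 kcal/mol; so a step of no known class is estimated by its electronic reaction energy unchanged, with 2.8 kcal/mol as the margin. +2.8 kcal/mol is the median correction of 253 counted steps of this one class; four in five of them lie from +1.7 kcal/mol to +3.7 kcal/mol; this step lies under that range. On a further step of the class the estimate of the reaction energy in free energy is its electronic reaction energy plus 2.8 kcal/mol, give or take 1.1 kcal/mol (how far that range reaches from its median); a margin here is on the correction alone, not on the reaction energy's own accuracy. Here the rule by the count of molecules leaves -28.6 kcal/mol as it stands, and the calculation gives -27.2 kcal/mol: a gap of 1.4 kcal/mol, inside that rule's margin of 2.8 kcal/mol. By the class's median, -28.6 kcal/mol plus 2.8 kcal/mol, the estimate for this step is -25.8 kcal/mol: a gap of 1.4 kcal/mol to the computed -27.2 kcal/mol, outside the class's margin of 1.1 kcal/mol; the two estimates are equally close.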